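How high is the barrier of `C[C:4]1=[CH:2][CH2:3][N:5]=[N:1][CH2:9]1>>C[C:4]([CH:2]=[CH2:3])=[CH2:9].[N:5]#[N:1]`?

Start with the bonds. Two bonds have to break, C3-N5 and C9-N1, and no new bond forms between atoms that were apart. Everything else is a change of order between atoms that stay joined. C3-C2 rises to a double bond, C4-C9 rises to a double bond, N1-N5 rises to a triple bond, and C2-C4 drops to a single bond.

Now read the reactant, `C[C:4]1=[CH:2][CH2:3][N:5]=[N:1][CH2:9]1`. It is a six-membered ring, and going around it from C3 the sequence is C3, C2, C4, C9, N1, N5, and back to C3. The two nitrogens are neighbours, joined by a double bond. N5 is attached to C3 and N1 is attached to C9, and both of these carbons are methylene carbons. C3 is bonded to C2, which bears one hydrogen, and C9 is bonded to C4, which bears the methyl group. C2 and C4 share the one carbon-carbon double bond of the ring.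

Take away C3-N5 and C9-N1, and the ring is open at both nitrogens. Each nitrogen starts with two ring neighbours and ends bonded to the other nitrogen alone, and the pair leaves as `N#N`. The four carbons C3, C2, C4 and C9 stay joined as a chain, and that chain, with its methyl group on C4, is the diene `[CH2:3]=[CH:2][C:4](=[CH2:9])C`. No hydrogen moves: C3 and C9 keep two hydrogens each, and C2 keeps its one. None of the bonds of the methyl group changes either.

So one reactant gives two products in one step, with a single saddle point between them. The question left is the height of that saddle point.

Each number in a solvent rests on single points at the gas-phase geometries, in electronic energy at B3LYP-D3(BJ)/def2-SVP, and is set against the gas phase; the barrier is counted from the minimum at the reactant end of the path; up to 0.5 kcal/mol counts as about the same. The calculation finds for this step a barrier of 10.8 kcal/mol in the gas phase. With the conductor-like model, acetonitrile raises the barrier by 2.1 kcal/mol; toluene raises it by 1.2 kcal/mol. With SMD, acetonitrile raises the barrier by 3.0 kcal/mol; toluene raises it by 1.7 kcal/mol. The two continuum models part most for acetonitrile: SMD gives a barrier 0.9 kcal/mol higher than the conductor-like model. The charges are IAO charges. The labelled atoms are the six atoms of the ring as drawn, N1, N5, C3, C2, C4 and C9: C3-N5 and C9-N1 break, C3-C2 and C4-C9 rise to double bonds, N1-N5 rises to a triple bond, and C2-C4 drops to a single bond. The labelled atoms bear about as much charge, whatever its sign, at the transition state as at the reactant end of the path. Of every 100 steps computed alike whose labelled atoms bear about as much charge, signs aside, at the transition state, acetonitrile in the conductor-like model lowers the barrier in 51, leaves it about the same in 33 and raises it in 16: this step is one of the 16 with the higher barrier; in SMD acetonitrile raises this step's barrier.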